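Start with what sits at the reacting atoms, straight off the drawing: `CC(=O)[N-:5][N+:7](C)=[CH2:2].CC(=O)N[CH:6]=[CH2:3]>>CC(=O)N[C@H:6]1[N:5](C(C)=O)[N:7](C)[CH2:2][CH2:3]1`. The step drawn here, read from left to right, is a 1,3-dipolar cycloaddition of an azomethine imine to an alkene. The azomethine imine is `[CH2:2]=[N+:7](C)[N-:5]C(C)=O`, a chain of three atoms with N7 in the middle. C2, at one end, is a bare methylene carbon, double-bonded to N7. N7 carries a methyl group and the formal plus charge. N5, at the other end, carries an acetyl group and the formal minus charge. The alkene is `[CH2:3]=[CH:6]NC(C)=O`: C6 bears an acetamido group through its nitrogen, plus one hydrogen, and C3 is a bare methylene end, double-bonded to C6. The product, `CC(=O)N[C@@H:6]1[CH2:3][CH2:2][N:7](C)[N:5]1C(C)=O`, is a neutral molecule built on a five-membered ring of C6, N5, N7, C2 and C3, with the two ring nitrogens adjacent. Two bonds form: C2-C3 joins the two methylene ends, and N5-C6 joins the acetyl-bearing nitrogen to the carbon with the acetamido group. C2-N7 drops to a single bond, and C3-C6 drops to a single bond. Both formal charges are gone on the product side. C6 now has four different neighbours, namely hydrogen, the acetamido nitrogen, N5 and C3, and the drawing gives it one definite configuration. One set of geometries, optimised at B3LYP-D3(BJ)/def2-SVP, serves both levels; all energies are electronic energies in the gas phase; reaction energies are differences between the separate, relaxed molecules of the two sides. At B3LYP-D3(BJ)/def2-SVP this step's reaction energy is -48.9 kcal/mol; at ωB97M-V/def2-TZVP it is -50.6 kcal/mol, a shift of -1.7 kcal/mol. In this class, with 238 steps counted, the median shift is -1.9 kcal/mol and eight of ten fall between -2.9 kcal/mol and -0.7 kcal/mol; this step, one of those counted, lies inside that span. For a further step in this class, the estimate of the reaction energy at ωB97M-V/def2-TZVP is the value at B3LYP-D3(BJ)/def2-SVP less 1.9 kcal/mol, give or take 1.2 kcal/mol (how far that span reaches from its median); such a margin covers the move from one level to the other and says nothing of the error left at the second. Applied to this step, the rule turns -48.9 kcal/mol into -50.8 kcal/mol (less 1.9 kcal/mol), against -50.6 kcal/mol at ωB97M-V/def2-TZVP; the two values lie 0.2 kcal/mol apart, inside the margin.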